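Let us look at what sits around the reacting atoms in `FC(F)(F)[C:2](=[N+:5]=[N-:9])/[CH:6]=[N:3]/c1ccco1>>FC(F)(F)[c:2]1[n:5][n:9][n:3](-c2ccco2)[cH:6]1`. The trifluoromethyl group sits on C2, which also carries the diazo group of N5 and N9, and the furan ring sits on N3. C6 lies between C2 and N3 and carries one hydrogen. The drawing has N3-N9 as the new bond, C6-C2 gains double-bond character, and N3-C6 and C2-N5 each drop to a single bond. The product `FC(F)(F)c1cn(-c2ccco2)nn1` is a five-membered ring that keeps both groups. The step drawn here, read from left to right, is a ring closure of an alpha-diazoimine to a 1,2,3-triazole.

From the structures one would expect the closure to be easy. The forecaster reasoned that the barrier should be mainly the cost of rotating and bending the open chain into the cyclic geometry. The forecaster reasoned that the trifluoromethyl group should nudge the barrier upward. The forecaster thought that the furan ring should help the new bond form. The forecaster judged that trading the diazo group for the new ring should run downhill.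

A word on how we count: unless something else is named, barriers are counted from the minimum at the reactant end of the path and given in electronic energy, in the gas phase, at ωB97M-V/def2-TZVP//B3LYP-D3(BJ)/def2-SVP. The climb to the saddle point comes out as a 9.7 kcal/mol barrier in electronic energy above the minimum at the reactant end of the path at ωB97M-V/def2-TZVP//B3LYP-D3(BJ)/def2-SVP in the gas phase. The blind forecast of 12.0 kcal/mol for the barrier in electronic energy above the minimum at the reactant end of the path at ωB97M-V/def2-TZVP//B3LYP-D3(BJ)/def2-SVP in the gas phase lies 2.3 kcal/mol over the calculated value.

Now we walk through the kinds of energy, beginning from that bare electronic value. With zero-point energy we write a 9.5 kcal/mol barrier in electronic energy with zero-point energy above the minimum at the reactant end of the path at ωB97M-V/def2-TZVP//B3LYP-D3(BJ)/def2-SVP in the gas phase. Enthalpy gives an 8.9 kcal/mol barrier in enthalpy above the minimum at the reactant end of the path at ωB97M-V/def2-TZVP//B3LYP-D3(BJ)/def2-SVP in the gas phase. Free energy brings us to a 9.8 kcal/mol barrier in free energy (harmonic, 1 atm) above the minimum at the reactant end of the path at ωB97M-V/def2-TZVP//B3LYP-D3(BJ)/def2-SVP in the gas phase. The treatment of low modes after Grimme gives each vibration an entropy between that of a harmonic oscillator and that of a free rotor, closer to the rotor the softer the vibration, while zero-point energy and enthalpy stay harmonic. With that treatment we get a 9.9 kcal/mol barrier in free energy (low modes after Grimme, 1 atm) above the minimum at the reactant end of the path at ωB97M-V/def2-TZVP//B3LYP-D3(BJ)/def2-SVP in the gas phase. Changing the standard state to molar, the harmonic free energy gives a 9.8 kcal/mol barrier in free energy (harmonic, 1 M) above the minimum at the reactant end of the path at ωB97M-V/def2-TZVP//B3LYP-D3(BJ)/def2-SVP in the gas phase. The same standard state under the Grimme treatment gives a 9.9 kcal/mol barrier in free energy (low modes after Grimme, 1 M) above the minimum at the reactant end of the path at ωB97M-V/def2-TZVP//B3LYP-D3(BJ)/def2-SVP in the gas phase.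

Now we keep the geometries and change the level. One set of structures, the saddle point and the minima on both sides as optimised at B3LYP-D3(BJ)/def2-SVP, gives a barrier in electronic energy above the minimum at the reactant end of the path in the gas phase of 7.9 kcal/mol at B3LYP-D3(BJ)/def2-SVP, 9.0 kcal/mol at B3LYP-D3(BJ)/def2-TZVP, 9.8 kcal/mol at ωB97X-D/6-311+G(d,p) and 9.7 kcal/mol at ωB97M-V/def2-TZVP. We can also set two of these against the geometry's own level. From B3LYP-D3(BJ)/def2-SVP to B3LYP-D3(BJ)/def2-TZVP//B3LYP-D3(BJ)/def2-SVP the barrier, counted from the minimum at the reactant end of the path, rises by 1.1 kcal/mol; both barriers are in electronic energy in the gas phase. Likewise, from B3LYP-D3(BJ)/def2-SVP to ωB97X-D/6-311+G(d,p)//B3LYP-D3(BJ)/def2-SVP the barrier, counted from the minimum at the reactant end of the path, rises by 1.9 kcal/mol; both barriers are in electronic energy in the gas phase.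

Now we follow the step to the triazole at the other end of the path. The step shows a reaction energy that comes to -12.7 kcal/mol in electronic energy between the minima at the two ends of the path at B3LYP-D3(BJ)/def2-SVP in the gas phase. It also shows a reaction energy that comes to -18.7 kcal/mol in electronic energy between the minima at the two ends of the path at ωB97M-V/def2-TZVP//B3LYP-D3(BJ)/def2-SVP in the gas phase. The blind forecast of -36.0 kcal/mol for the reaction energy in electronic energy between the minima at the two ends of the path at ωB97M-V/def2-TZVP//B3LYP-D3(BJ)/def2-SVP in the gas phase lies 17.3 kcal/mol under the calculated value.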